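Start with the groups in the reaction as drawn, `C[C:9]1=[C:3](c2ccccc2Cl)[N:4](C)[C:7](=[O:2])[C:8]1=O>>C[C:9](/[C:3](c1ccccc1Cl)=[N:4]/C)=[C:8]=O.[C-:7]#[O+:2]`: a methyl group on C9, an ortho-chlorophenyl ring on C3 and a methyl group on N4. As drawn, from left to right, this step is a loss of carbon monoxide from a pyrrole-2,3-dione to an imidoylketene.

The reactant `C[C:9]1=[C:3](c2ccccc2Cl)[N:4](C)[C:7](=[O:2])[C:8]1=O` is a five-membered ring made of N4, C3, C9, C8 and C7. C9 and C3 share the one carbon-carbon double bond of that ring. C3 has three neighbours: C9, N4 and the aryl ring, whose chlorine stands on the carbon next to the one bonded to C3. N4 also has three neighbours, all of them carbon: C3, C7 and its methyl group. C7 and C8 are two carbonyl carbons bonded to each other. C7 carries O2, and C8 carries an oxygen that has no label and stays on C8 through the step. None of the five ring atoms bears a hydrogen.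

Two bonds break: N4-C7 and C7-C8. These are the two links that hold C7 in the ring, so C7 leaves with O2 alone and the ring opens. N4-C3 rises to a double bond. C8-C9 rises to a double bond. C9-C3 drops to a single bond. C7-O2 rises to a triple bond, with a formal negative charge on C7 and a formal positive charge on O2. The open chain that remains, `C/[N:4]=[C:3](/[C:9](C)=[C:8]=O)c1ccccc1Cl`, has C8 with its oxygen at one end and N4 with its methyl group at the other, and the second product is `[C-]#[O+]`.

Electronic energies in the gas phase, barriers from the reactant at its lowest located minimum; both levels on geometries from B3LYP-D3(BJ)/def2-SVP. From B3LYP/def2-SVP to B3LYP-D3(BJ)/def2-SVP this step's barrier goes from 50.4 kcal/mol to 49.5 kcal/mol: by -0.9 kcal/mol. Over 125 steps of the class, computed alike, that change has a median of -0.6 kcal/mol; its middle eight tenths run from -1.1 kcal/mol to -0.2 kcal/mol: this step lies inside that span. For a next step of this class computed alike: add the class's median to the barrier at B3LYP/def2-SVP and allow for 0.5 kcal/mol: in eight of ten or more of these steps the sum lay that near the barrier at B3LYP-D3(BJ)/def2-SVP. For this step too the sum came within the allowance: 49.8 kcal/mol, 0.3 kcal/mol from its barrier at B3LYP-D3(BJ)/def2-SVP; taken as it is, the barrier at B3LYP/def2-SVP misses that at B3LYP-D3(BJ)/def2-SVP by 0.9 kcal/mol; this step is one of the 125 steps counted.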